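What can be read off the drawn structures before any energy is asked for? The azide `N#CC[N:9]=[N+:1]=[N-:4]` carries a cyanomethyl group on N9, with the cyano group one methylene away from the reacting atoms. The alkene `[CH2:2]=[CH:5]CCC` carries a propyl group on C5 and only hydrogens on C2. N9-C5 forms and N4-C2 forms, and the product `CCC[C@H]1CN=NN1CC#N` is a five-membered ring in which the propyl-bearing carbon sits next to the nitrogen that bears the cyanomethyl group.

The forecaster reasoned that the cyano group, insulated by its methylene, should trim the barrier only slightly. It thought that the propyl group would do little for the alkene. The forecaster argued that both partners would have to distort considerably, so it expected a slow cycloaddition. For the reaction energy, the forecaster reasoned that trading two pi bonds for two sigma bonds should release energy, and that repulsion among the ring's lone pairs would hold some of it back.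

Which number is meant by the barrier? A convention has to come in here: what follows is electronic energy at ωB97M-V/def2-TZVP on geometries from B3LYP-D3(BJ)/def2-SVP in the gas phase wherever nothing else is named, with each barrier counted from the separated molecules. The saddle point then stands at a 17.6 kcal/mol barrier in electronic energy above the separated molecules at ωB97M-V/def2-TZVP//B3LYP-D3(BJ)/def2-SVP in the gas phase. The blind forecast of 23.0 kcal/mol for the barrier in electronic energy above the separated molecules at ωB97M-V/def2-TZVP//B3LYP-D3(BJ)/def2-SVP in the gas phase lies 5.4 kcal/mol over the calculated value. On the energy of the whole step, the blind forecast of -27.0 kcal/mol for the reaction energy in electronic energy between the separate, relaxed molecules of the two sides at ωB97M-V/def2-TZVP//B3LYP-D3(BJ)/def2-SVP in the gas phase lies 8.3 kcal/mol over the calculated value.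

What does each further kind of energy do? For zero-point energy, going from electronic energy to electronic energy with zero-point energy at B3LYP-D3(BJ)/def2-SVP in the gas phase raises the barrier, counted from the separated molecules, by 1.2 kcal/mol. For enthalpy, going from electronic energy to enthalpy at B3LYP-D3(BJ)/def2-SVP in the gas phase moves the barrier, counted from the separated molecules, by 0.6 kcal/mol, which counts as about the same. With the free energy, going from electronic energy to free energy (harmonic, 1 atm) at B3LYP-D3(BJ)/def2-SVP in the gas phase raises the barrier, counted from the separated molecules, by 13.9 kcal/mol. How are soft vibrations to be handled? After Grimme, each vibration's entropy lies between that of a harmonic oscillator and that of a free rotor, closer to the rotor the softer the vibration, while zero-point energy and enthalpy stay harmonic. With that treatment and the other standard state the calculation arrives at a 30.2 kcal/mol barrier in free energy (low modes after Grimme, 1 M) above the separated molecules at ωB97M-V/def2-TZVP//B3LYP-D3(BJ)/def2-SVP in the gas phase.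

From where is the count taken? The two partners can also form a complex, and from that zero the climb comes out as a 21.4 kcal/mol barrier in electronic energy above the complex of the two partners at ωB97M-V/def2-TZVP//B3LYP-D3(BJ)/def2-SVP in the gas phase.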